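`FC(F)(F)c1cccc(/[CH:1]=[S+:7]/[O-:6])c1.FC(F)(F)[C:3]#[CH:5]`

Let's begin with what you can read straight off the drawing. On the sulfur partner, C1 carries one hydrogen and a benzene ring, and that ring holds a trifluoromethyl group in the meta position. C1 is joined by a double bond to S7, and S7 in turn carries O6. The formal charges sit right there: plus on S7, minus on O6. On the other partner you have a triple bond between C3 and C5. C3 bears a trifluoromethyl group directly, and C5 bears a hydrogen. Write the whole step down and keep it in front of you: `FC(F)(F)c1cccc(/[CH:1]=[S+:7]/[O-:6])c1.FC(F)(F)[C:3]#[CH:5]>>FC(F)(F)c1cccc([C@H:1]2[S:7][O:6][CH:5]=[C:3]2C(F)(F)F)c1`. As drawn, from left to right, this step is a 1,3-dipolar cycloaddition of a sulfine (a thiocarbonyl oxide) to an alkyne.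

Now compare the two sides. The product as drawn holds a five-membered ring. Walk round it and you meet C1, S7, O6, C5 and C3. Two bonds form, C1-C3 and O6-C5. C1-S7 drops to a single bond, C3-C5 drops to a double bond, and the formal charges on S7 and O6 are gone. C1 now carries the aryl group, a hydrogen, S7 and C3. The trifluoromethyl group of the alkyne stays on C3, and C5 keeps its hydrogen and now holds O6.

You need two conventions for the path. Keep in mind that what follows is electronic energy at B3LYP-D3(BJ)/def2-SVP in the gas phase wherever nothing else is named, with each barrier counted from the complex of the two partners. Also, by bond order is meant the Wiberg bond order in the IAO basis. Along the path the bonds change in one stage. Keep your eye on C1, C3, O6 and C5 from here on.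

Where does the transition state lie? The transition state comes at 38% of the stretch of the path in which the bonds change. What do C1-C3 and O6-C5 show there? At 38% of the stretch of the path in which the bonds change the electronic energy at B3LYP-D3(BJ)/def2-SVP in the gas phase is 13.6 kcal/mol above the complex of the two partners, with C1-C3 at 2.34 Å (bond order 0.27), O6-C5 at 2.03 Å (0.35). How far have the bond changes come at that point? Judged by how far the bond changes have come at the transition state, 28% on average (under 40% early, over 60% late), the transition state is early; the per cent of the stretch says where it lies on the way, which is another measure.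

And how high is the barrier? In the calculation the climb comes out as a barrier of 13.6 kcal/mol in electronic energy above the complex of the two partners at B3LYP-D3(BJ)/def2-SVP in the gas phase. Beside it stands a barrier of 20.3 kcal/mol in electronic energy above the complex of the two partners at ωB97M-V/def2-TZVP//B3LYP-D3(BJ)/def2-SVP in the gas phase.

And further along the path, where do C1-C3 and O6-C5 stand? At 74% of the stretch of the path in which the bonds change the electronic energy at B3LYP-D3(BJ)/def2-SVP in the gas phase is 14.0 kcal/mol below the complex of the two partners, with C1-C3 at 1.96 Å (bond order 0.75), O6-C5 at 1.57 Å (0.91). At 74% of that stretch the path is not yet at its end: the energy there lies 47.5 kcal/mol above the minimum at the product end of the path. The calculation gives a reaction energy of -61.5 kcal/mol in electronic energy between the minima at the two ends of the path at B3LYP-D3(BJ)/def2-SVP in the gas phase. Oxidised sulfur needs a larger basis than def2-SVP. B3LYP-D3(BJ)/def2-SVP puts this step's reaction energy too low: on the same geometries ωB97M-V/def2-TZVP gives -54.1 kcal/mol.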